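Note to self, reading the drawing first. Left side, `C[N:7]([SiH3:8])[C:9](c1cccc(Cl)c1)=[O:2]`: an amide whose nitrogen N7 carries a methyl group and a silyl group, Si8, which bears three hydrogens; the third bond of N7 runs to the carbonyl carbon C9. C9 also holds the doubly bonded oxygen O2 and an aromatic ring with a chlorine meta to C9. Right side, `C/[N:7]=[C:9](\c1cccc(Cl)c1)[O:2][SiH3:8]`: a silyl imidate, where N7 carries the methyl group and has C9 as its other neighbour, and O2 sits between C9 and Si8.

As drawn, from left to right, this step is a 1,3-shift of a silyl group from nitrogen to oxygen.

On the product side Si8-O2 is the new bond, and Si8-N7 is gone. N7-C9 rises to a double bond, and C9-O2 drops to a single bond. Neither side carries a formal charge. The drawing also fixes the geometry at that double bond: the methyl group on N7 and O2 stand on opposite sides of N7-C9, which places the methyl group and the aromatic ring on one side.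

Both levels are run on one set of geometries, from B3LYP-D3(BJ)/def2-SVP; the comparison is of electronic energies in the gas phase; reaction energies are differences between the reactant and the product, each at its lowest located minimum. This step's reaction energy reads 4.7 kcal/mol at B3LYP-D3(BJ)/def2-SVP and 3.1 kcal/mol at B3LYP-D3(BJ)/def2-TZVP: the reaction energy shifts by -1.6 kcal/mol. Among the 198 steps counted for this class, the shift has a median of -1.7 kcal/mol, eight of ten from -2.3 kcal/mol to -1.5 kcal/mol; this step is among those counted and lies inside that span. On a further step of the class, the class's rule gives that step's reaction energy at B3LYP-D3(BJ)/def2-TZVP as the one at B3LYP-D3(BJ)/def2-SVP less 1.7 kcal/mol, give or take 0.6 kcal/mol, as far as that span reaches from the median; that margin is on the change of level alone. Worked on this step, 4.7 kcal/mol less 1.7 kcal/mol makes 3.0 kcal/mol; the value computed at B3LYP-D3(BJ)/def2-TZVP is 3.1 kcal/mol, 0.1 kcal/mol away, inside the margin.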